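`COC(=O)[C:5]([C:4](C(OC)OC)=[CH2:1])=[N+:8]=[N-:6]`

The bond to be made, C1-N6, and the bonds that change their drawn order, C1-C4, C4-C5 and C5-N8, are read off `COC(=O)[C:5]([C:4](C(OC)OC)=[CH2:1])=[N+:8]=[N-:6]>>COC(=O)[C:5]1=[C:4](C(OC)OC)[CH2:1][N:6]=[N:8]1`. As drawn, from left to right, this step is a 1,5-electrocyclisation of a vinyldiazo compound to a 3H-pyrazole. The reactant `[CH2:1]=[C:4]([C:5](=[N+:8]=[N-:6])C(=O)OC)C(OC)OC` is an open chain that runs from the methylene end C1 through C4 and C5 to the diazo unit, in which N8 is bonded to C5 and N6 stands at the terminus. N8 carries the formal positive charge and N6 the formal negative charge. C5 bears the methyl ester group beside the diazo unit. C4 bears a dimethoxymethyl group, a carbon with one hydrogen and two methoxy groups, and is double-bonded to C1. C1-N6 forms and closes a five-membered ring of C1, C4, C5, N8 and N6. In the same step, C1-C4 and C5-N8 drop to single bonds and C4-C5 rises to a double bond. In the product `COC(=O)[C:5]1=[C:4](C(OC)OC)[CH2:1][N:6]=[N:8]1`, C1 is a ring methylene between C4 and N6, N6 and N8 are joined by a double bond, and the formal charges are gone. The two barriers told here count from the reactant at its lowest located minimum; in this class one molecule passes through the saddle point; all at B3LYP-D3(BJ)/def2-SVP in the gas phase, the geometries and harmonic frequencies too. The zero-point energy is the vibrational energy left at absolute zero; the saddle point's share less the starting point's is added to the electronic barrier. This step's barrier: 29.9 kcal/mol in electronic energy, 29.0 kcal/mol with zero-point energy; the correction is -0.9 kcal/mol. 74 steps counted for the class: a median correction of -1.0 kcal/mol, four in five between -1.2 kcal/mol and -0.8 kcal/mol; this step's correction lies inside that range. A margin of 0.2 kcal/mol around the electronic barrier less 1.0 kcal/mol took in at least four in five of these steps: keep it for a further step. The rule's answer for this step is 28.9 kcal/mol, the calculated barrier 29.0 kcal/mol; they part by 0.1 kcal/mol: inside the margin.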